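`C[N:2]=[CH2:9].C[N:8](N)[CH3:6]`

Student: How high is the barrier when the hydrazine adds across the imine and hands over a methyl group, and what does the transition state look like?

Tutor: Let me start with a forecaster who saw only the drawn structures. The forecaster thought at once of a group transfer across the imine double bond. It reasoned that the nitrogen of the hydrazine would add to the imine carbon while a methyl group moved from that nitrogen to the imine nitrogen. The forecaster pictured all of this as one motion through a ring of four atoms. It argued that the methyl carbon would have to pass in a bent arrangement, bonded weakly to two nitrogens at once. It judged that the hydrazine nitrogen should be a poor leaving group for a methyl, and it judged that the imine nitrogen should be an indifferent nucleophile toward that carbon. The forecaster concluded that the climb would be very costly. For the geometry, it expected the methyl to sit about midway between the two nitrogens, so that C6-N8 should be stretched. It thought that the attack on the imine carbon would be paced by the methyl motion, so N8-C9 should still be long at the top. The forecaster inferred that all the changing bonds would be developed to a like extent, and it guessed a central transition state.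

Now the structures themselves. The reaction is `C[N:2]=[CH2:9].C[N:8](N)[CH3:6]>>C[N:2]([CH2:9][N:8](C)N)[CH3:6]`, and partner A is `[CH2:9]=[N:2]C`, which bears N2 and C9, and partner B is `C[N:8]([CH3:6])N`, which bears C6 and N8. As drawn, N8-C9 forms, C6-N2 forms, C6-N8 breaks, and C9-N2 drops to a single bond. The reacting atoms N2, C9, N8 and C6 make a ring of four atoms.

Take the geometry of the optimised saddle point one bond at a time. The new link to the imine carbon appears as N8-C9 measuring 1.49 Å at the transition state, beside N8-C9 measuring 1.46 Å at the product end of the path. The blind forecast of 2.00 Å for N8-C9 at the transition state was 0.51 Å too long. The bond that lets the methyl go shows up as C6-N8 measuring 2.00 Å, beside C6-N8 measuring 1.45 Å at the reactant end of the path. On this second distance, the blind forecast of 2.15 Å for C6-N8 at the transition state was 0.15 Å too long, which counts as a hit. The methyl's destination is still distant: C6-N8 at the transition state, 2.00 Å, is shorter than C6-N2, 2.24 Å.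

Next, the energy, and a convention is needed for it: the level is ωB97M-V/def2-TZVP//B3LYP-D3(BJ)/def2-SVP in the gas phase and the energies are given in electronic energy, unless something else is named; a barrier is counted from the separated molecules. The calculation arrives at a barrier of 70.1 kcal/mol in electronic energy above the separated molecules at ωB97M-V/def2-TZVP//B3LYP-D3(BJ)/def2-SVP in the gas phase. As to the height, the blind forecast of 52.0 kcal/mol for the barrier in electronic energy above the separated molecules at ωB97M-V/def2-TZVP//B3LYP-D3(BJ)/def2-SVP in the gas phase was 18.1 kcal/mol too low.

Last, how far has each bond come? A word on definitions: charges are IAO charges and bond orders are Wiberg bond orders in the IAO basis, at B3LYP-D3(BJ)/def2-SVP. In those terms N8-C9 has made 91% of its change in bond order at the transition state, while C6-N8 has made 56% of its change in bond order. For the remaining bond, C6-N2 has made 40% of its change in bond order. The bonds are thus less evenly developed than the forecaster guessed, with N8-C9 ahead of the others. Over the set, on average the three forming and breaking bonds stand at 62% of their change in bond order. Where that places the top of the path: the blind forecast that the transition state would be central does not hold: the saddle point is late.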